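`FC(F)(F)[C:4]#[N+:3][O-:2].C/[CH:7]=[CH:5]/c1ccncc1`

The bonds of this step change inside a ring of five atoms, O2, N3, C4, C7 and C5: `FC(F)(F)[C:4]#[N+:3][O-:2].C/[CH:7]=[CH:5]/c1ccncc1>>C[C@H:7]1[C:4](C(F)(F)F)=[N:3][O:2][C@@H:5]1c1ccncc1`.

The step drawn here, read from left to right, is a 1,3-dipolar cycloaddition of a nitrile oxide to an alkene.

Partner A is `[O-:2][N+:3]#[C:4]C(F)(F)F`, which bears O2, N3 and C4, and partner B is `C/[CH:7]=[CH:5]/c1ccncc1`, which bears C5 and C7.

What has to happen in that ring? Two bonds form. C4-C7 closes at the end of the alkene that bears the methyl group, and O2-C5 closes at the end that bears the pyridine ring. C7-C5 drops to a single bond. C4-N3 is drawn triple on the left and double on the right. The trifluoromethyl group stands on C4, one of the two atoms of partner A that take up a new bond. As drawn, that partner carries a formal plus charge on N3 and a formal minus charge on O2, while partner B carries no formal charge.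

How far apart are the reacting atoms at the saddle point? The optimised structure has C4-C7 at 2.18 Å and O2-C5 at 2.56 Å at the transition state, on the way to C4-C7 at 1.51 Å at the product end of the path and O2-C5 at 1.45 Å.

How far have the bonds themselves changed there? The bond orders are of Wiberg's kind, in the IAO basis and the charges are IAO charges, at B3LYP-D3(BJ)/def2-SVP. The new bonds appear as C4-C7 with a bond order of 0.30 at the transition state and O2-C5 with a bond order of 0.16. The bonds already present in the partners stand as C4-N3 with a bond order of 2.06, C7-C5 with a bond order of 1.57 and O2-N3 with a bond order of 1.48. In terms of progress, C4-C7 has covered 30% of the way to its product bond order, and O2-C5 has covered 17% of the way to its product bond order. On average the two forming bonds stand at 24% of their change in bond order, and the saddle point is early.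

Do the two new bonds change in sequence, and does the path stop anywhere on the way? Along the path C4-C7 changes before O2-C5, and the path has a single stage.

Which partner gives electrons to the other? Among the frontier orbitals, the gap from the HOMO of partner A to the LUMO of partner B at B3LYP-D3(BJ)/def2-SVP, 6.9 eV, is larger than the gap from the HOMO of partner B to the LUMO of partner A at B3LYP-D3(BJ)/def2-SVP, 5.6 eV. At the saddle point, partner B has given up 0.08 e of charge at the transition state, and partner A has taken up 0.08 e of charge at the transition state.

How high is the climb, and where does the step end? The setting, unless another is named: free energy (harmonic, 1 M), ωB97X-D/def2-TZVP//B3LYP-D3(BJ)/def2-SVP, the gas phase, with a barrier measured from the separated molecules. The climb comes out as a 25.0 kcal/mol barrier at ωB97X-D/def2-TZVP//B3LYP-D3(BJ)/def2-SVP in the gas phase, in free energy (harmonic, 1 M), above the separated molecules. At the far end of the path, the calculation places the product at a -32.6 kcal/mol reaction energy at ωB97X-D/def2-TZVP//B3LYP-D3(BJ)/def2-SVP in the gas phase, in free energy (harmonic, 1 M), between the separate, relaxed molecules of the two sides.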